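Take the reaction as drawn, and look at the groups around the reacting atoms: `C[C@H:8](c1ccoc1)[OH:9].CC/[CH:5]=[N:3]/C>>C[C:8](c1ccoc1)=[O:9].CC[CH2:5][NH:3]C`. As drawn, from left to right, this step is an uncatalysed transfer of two hydrogens from an alcohol to an imine. What sits on the carbon of the alcohol? C8 bears a methyl group, the hydroxyl oxygen O9, the hydrogen H8 and a furan ring, joined through a ring carbon that is not bonded to the ring oxygen. O9 carries H9. And what sits on the imine? C5 bears an ethyl group and one hydrogen, N3 bears a methyl group, and a double bond joins C5 to N3. Which bonds change? H8 passes from carbon to carbon: H8-C8 breaks and H8-C5 forms. H9 passes from oxygen to nitrogen: O9-H9 breaks and H9-N3 forms. C8-O9 rises to a double bond, and C5-N3 drops to a single bond. What do you have at the end? You have a ketone with its new carbonyl group at C8, and a secondary amine whose C5 now holds two hydrogens and whose N3 holds the former H9. Barriers from the separated molecules, in electronic energy, in the gas phase, on geometries optimised at B3LYP-D3(BJ)/def2-SVP. At B3LYP-D3(BJ)/def2-SVP this step's barrier is 17.6 kcal/mol, at ωB97M-V/def2-TZVP 27.7 kcal/mol: a move by +10.1 kcal/mol. For that change the class's median is +10.9 kcal/mol over 188 steps computed alike; eight of ten lie between +10.1 kcal/mol and +11.8 kcal/mol; this step lies at the lower edge of that span. For a next step computed alike expect the barrier at ωB97M-V/def2-TZVP within 0.9 kcal/mol of its barrier at B3LYP-D3(BJ)/def2-SVP plus the class's median: eight of ten or more of the counted steps lay inside. With nothing added this step's barriers at B3LYP-D3(BJ)/def2-SVP and at ωB97M-V/def2-TZVP lie 10.1 kcal/mol apart; the sum comes to 28.5 kcal/mol with the median, 0.8 kcal/mol away: within the allowance. The 188 steps counted do not include this step.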